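`O=[N+]([O-])c1cccc([C:4]2=[CH:10][C:7](=[O:2])[C:9](=[O:3])[O:5]2)c1`

The question is what the group on C4 does to the barrier for loss of carbon monoxide from `[O:2]=[C:7]1[CH:10]=[C:4](c2cccc([N+](=O)[O-])c2)[O:5][C:9]1=[O:3]` and `O=C1C=C(C(F)F)OC1=O`.

As drawn, the 3-nitrophenyl member bears a nitro-substituted benzene ring on C4, and the difluoromethyl member bears a carbon with two fluorines and one hydrogen on C4. C4 is bonded to O5 and doubly bonded to C10, and both of these bonds change. The varied group stands directly on a reacting atom. Drawn out for the 3-nitrophenyl member, the step is `O=[N+]([O-])c1cccc([C:4]2=[CH:10][C:7](=[O:2])[C:9](=[O:3])[O:5]2)c1>>O=[N+]([O-])c1cccc([C:4]([CH:10]=[C:7]=[O:2])=[O:5])c1.[C-:9]#[O+:3]`. O5-C9 and C9-C7 break, and C9 leaves with O3 as carbon monoxide. O5-C4 rises to a double bond, C10-C4 drops to a single bond, C9-O3 rises to a triple bond and C7-C10 rises to a double bond, and a ketene ending in O2 remains.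

The forecaster reasoned that O5-C4 would take on carbonyl character as O5 released C9. It expected a group on C4 able to conjugate with this carbonyl to stabilize the transition state. The forecaster judged that the aryl ring would do this even with its meta nitro group damping it. The difluoromethyl group would offer no conjugation and only inductive withdrawal, which would destabilize positive character at C4. The forecaster concluded that the 3-nitrophenyl member would have the lower barrier, and it guessed a definite gap between the two.

What follows is electronic energy at ωB97M-V/def2-TZVP on geometries from B3LYP-D3(BJ)/def2-SVP in the gas phase wherever nothing else is named, with each barrier counted from the reactant at its lowest located minimum. Concerning the direction of the effect, the blind forecast that the 3-nitrophenyl member would have the lower barrier does not hold: the barrier in electronic energy above the reactant at its lowest located minimum at ωB97M-V/def2-TZVP//B3LYP-D3(BJ)/def2-SVP in the gas phase for the difluoromethyl member, 24.6 kcal/mol, is lower than that for the 3-nitrophenyl member, 26.9 kcal/mol. The blind forecast of 3.0 kcal/mol for the gap by which the 3-nitrophenyl member would lie below the other, both barriers taken in electronic energy above the reactant at its lowest located minimum at ωB97M-V/def2-TZVP//B3LYP-D3(BJ)/def2-SVP in the gas phase, came out 5.3 kcal/mol too large. From one member to the other, the barrier in electronic energy above the reactant at its lowest located minimum at ωB97M-V/def2-TZVP//B3LYP-D3(BJ)/def2-SVP in the gas phase of the 3-nitrophenyl member lies 2.3 kcal/mol above that of the difluoromethyl member.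

Now the transition states. By bond order is meant the Wiberg bond order in the IAO basis, at B3LYP-D3(BJ)/def2-SVP. The group sits on C4, and O5 is bonded to C4. The question now goes to O5-C9, and then to C9-C7. O5-C9 is further along than C9-C7 at the transition state of the 3-nitrophenyl member, and O5-C9 is further along than C9-C7 at the transition state of the difluoromethyl member. Across the pair, the two members are about the same in the mean share of their change in bond order that the two breaking bonds have made, the share of its change in bond order that O5-C9 has made, the share of its change in bond order that C9-C7 has made and the synchronicity, all at the transition state. On the position along the path, the transition state is late in both members.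

As for where the step ends, the reaction energy in electronic energy between the separate, relaxed molecules of the two sides at ωB97M-V/def2-TZVP//B3LYP-D3(BJ)/def2-SVP in the gas phase for the 3-nitrophenyl member, 12.6 kcal/mol, is higher than that for the difluoromethyl member, 9.9 kcal/mol. For comparison with the geometry's own method, the barrier in electronic energy above the reactant at its lowest located minimum at B3LYP-D3(BJ)/def2-SVP in the gas phase for the 3-nitrophenyl member, 27.0 kcal/mol, is higher than that for the difluoromethyl member, 23.9 kcal/mol.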